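In `C/[N:2]=[N+:5](\C)[N-:1]C1CC1.Cl[C:4]#[CH:7]>>C[N:2]1[N:5](C)[N:1](C2CC2)[C:4](Cl)=[CH:7]1`, a methyl group sits on N2, a second methyl group on N5 and a cyclopropyl group on N1, while chlorine sits on C4 and a hydrogen on C7. The step drawn here, read from left to right, is a 1,3-dipolar cycloaddition of an azimine to an alkyne. The left side holds two molecules. One is an open chain of three nitrogens, N2, N5 and N1, with N2 doubly bonded to N5, a formal positive charge on N5 and a formal negative charge on N1. The other is chloroethyne, whose carbons C4 and C7 are joined by a triple bond. The right side holds one molecule, a neutral five-membered ring of three nitrogens and two carbons. Its ring runs N2, N5, N1, C4, C7 and back to N2. Two new bonds stand on the product side: N2-C7 forms at one end of the nitrogen chain and N1-C4 forms at the other. No bond is broken as drawn. N2-N5 drops to a single bond, and the triple bond C7-C4 becomes a double bond. In the product, chlorine and the cyclopropyl group stand on the neighbouring atoms C4 and N1, and the hydrogen on C7 stands next to the methyl group on N2. One set of geometries, optimised at B3LYP-D3(BJ)/def2-SVP, serves both levels; by reaction energy is meant the difference between the separate, relaxed molecules of the two sides; the comparison is of electronic energies in the gas phase. For this step the calculation gives a reaction energy of -58.4 kcal/mol at M06-2X/def2-TZVP and of -61.5 kcal/mol at ωB97M-V/def2-TZVP; the shift is -3.1 kcal/mol. For this class (413 counted steps), the median shift is -2.8 kcal/mol and eight of ten fall between -3.7 kcal/mol and -1.8 kcal/mol; this step, one of those counted, lies inside that span. For a further step in this class, take 2.8 kcal/mol off its reaction energy at M06-2X/def2-TZVP to estimate the one at ωB97M-V/def2-TZVP, give or take 1.0 kcal/mol (how far the span above reaches from its median); it is the shift's spread that the margin measures: how near either level comes to the true value is another matter. Applied to this step, the rule turns -58.4 kcal/mol into -61.2 kcal/mol (less 2.8 kcal/mol); at ωB97M-V/def2-TZVP the calculation gives -61.5 kcal/mol; 0.3 kcal/mol apart, inside the margin.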